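Which bonds have to be made here, which have to change, and between which labelled atoms? Read them off the reaction as drawn: `Clc1ccc(/[CH:2]=[S+:6]/[O-:7])cc1.CS[C:4]#[C:1]C>>CS[C:4]1=[C:1](C)[C@H:2](c2ccc(Cl)cc2)[S:6][O:7]1`. As drawn, from left to right, this step is a 1,3-dipolar cycloaddition of a sulfine (a thiocarbonyl oxide) to an alkyne.

Two bonds have to be made: C2-C1 and O7-C4. As drawn, no bond breaks outright. What changes instead? C2-S6 drops to a single bond, and C1-C4 goes from the triple bond of the alkyne to a double bond. Between S6 and O7 you see a single line on both sides of the arrow.

What does each molecule bring? Take the sulfine. C2 carries one hydrogen and a phenyl ring with a chlorine para to C2, and it is doubly bonded to S6. S6 carries the formal positive charge, and O7, bonded to S6, the formal negative charge. The three reacting atoms therefore run in a chain, with C2 at one end and O7 at the other. Now the alkyne. C1 carries a methyl group, and C4 carries a methylthio group through its sulfur. Which end meets which? C2 meets C1, the carbon with the methyl group, and O7 meets C4, the carbon with the sulfur substituent.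

What is new in the product? A ring of five atoms: C4, C1, C2, S6 and O7. C4 now bears oxygen and the methylthio group, and C2 is a saturated ring carbon, drawn with one defined configuration. The formal charges on S6 and O7 are gone.

Counted from the separated molecules: electronic energies, gas phase, geometries from B3LYP-D3(BJ)/def2-SVP throughout. Between B3LYP-D3(BJ)/def2-SVP and B3LYP-D3(BJ)/def2-TZVP this step's barrier moves by +7.0 kcal/mol: from 6.3 kcal/mol to 13.3 kcal/mol. In its class, 511 steps computed alike, the same change comes to +8.2 kcal/mol in the median and to between +6.9 kcal/mol and +9.8 kcal/mol in eight of ten: this step lies inside that span. What to allow for on a next step of this class computed alike: 1.6 kcal/mol around the barrier at B3LYP-D3(BJ)/def2-SVP with the class's median added, as in eight of ten or more of these steps. This step's own sum, 14.5 kcal/mol, misses its barrier at B3LYP-D3(BJ)/def2-TZVP by 1.2 kcal/mol: within the allowance.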